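`[CH:4]#[N+:3][O-:6].CC[C:5](C(=O)OC)=[CH2:9]`

Two bonds have to be made here. C4-C9 forms between the carbon end of `[CH:4]#[N+:3][O-:6]` and the methylene end of `[CH2:9]=[C:5](CC)C(=O)OC`. O6-C5 forms between the oxygen end of the same small molecule and the alkene carbon that carries both the ethyl group and the methyl ester. No bond is cut outright. On the drawing, C4-N3 drops to a double bond and C9-C5 drops to a single bond. The whole change, with its labels, is `[CH:4]#[N+:3][O-:6].CC[C:5](C(=O)OC)=[CH2:9]>>CC[C@:5]1(C(=O)OC)[O:6][N:3]=[CH:4][CH2:9]1`. The product `CC[C@@:5]1(C(=O)OC)[CH2:9][CH:4]=[N:3][O:6]1` is a ring of five atoms as drawn, with C5 now bound to four different groups.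

At the saddle point the reacting atoms form a ring of five atoms, and the ester carbonyl group is s-cis to the reacting double bond beside it. That structure, and the minima on both sides of it, were optimised at B3LYP-D3(BJ)/def2-SVP in the gas phase. All the other levels are single points on those same geometries.

As somebody who wants to use such a cycloaddition, I read a quoted barrier as a figure tied to its level. How far does the figure differ when the level is changed and the geometries are kept? How high is the barrier at each level? What does the ring closure give back in energy?

A word on bookkeeping comes before any energy: barriers are counted from the separated molecules; unless something else is named they are given in electronic energy, in the gas phase, at B3LYP-D3(BJ)/def2-SVP.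

The shifts come ahead of the barriers, beginning with the closest relatives of the geometry's own level. For the variant with the Pople basis set, going from B3LYP-D3(BJ)/def2-SVP to B3LYP/6-31G(d)//B3LYP-D3(BJ)/def2-SVP, in electronic energy in the gas phase, raises the barrier, counted from the separated molecules, by 4.4 kcal/mol (this shift includes the effect of dropping the dispersion correction). Keeping the method of the geometry and taking the triple-zeta basis set, going from B3LYP-D3(BJ)/def2-SVP to B3LYP-D3(BJ)/def2-TZVP//B3LYP-D3(BJ)/def2-SVP, in electronic energy in the gas phase, raises the barrier, counted from the separated molecules, by 2.6 kcal/mol. Next in the row, going from B3LYP-D3(BJ)/def2-SVP to M06-2X/6-311+G(d,p)//B3LYP-D3(BJ)/def2-SVP, in electronic energy in the gas phase, raises the barrier, counted from the separated molecules, by 5.4 kcal/mol. Finally, going from B3LYP-D3(BJ)/def2-SVP to ωB97M-V/def2-TZVP//B3LYP-D3(BJ)/def2-SVP, in electronic energy in the gas phase, raises the barrier, counted from the separated molecules, by 5.1 kcal/mol.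

Now the barriers themselves, in the same order. The starting figure is a barrier of 6.3 kcal/mol in electronic energy above the separated molecules at B3LYP-D3(BJ)/def2-SVP in the gas phase. The single point that comes next yields a barrier of 10.7 kcal/mol in electronic energy above the separated molecules at B3LYP/6-31G(d)//B3LYP-D3(BJ)/def2-SVP in the gas phase. Then there is a barrier of 9.0 kcal/mol in electronic energy above the separated molecules at B3LYP-D3(BJ)/def2-TZVP//B3LYP-D3(BJ)/def2-SVP in the gas phase. After that the calculation finds a barrier of 11.8 kcal/mol in electronic energy above the separated molecules at M06-2X/6-311+G(d,p)//B3LYP-D3(BJ)/def2-SVP in the gas phase. The row closes with a barrier of 11.4 kcal/mol in electronic energy above the separated molecules at ωB97M-V/def2-TZVP//B3LYP-D3(BJ)/def2-SVP in the gas phase.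

The reaction energies are a separate matter, taken in the same order once again. At the geometry's own level the cycloaddition has a -41.7 kcal/mol reaction energy in electronic energy between the separate, relaxed molecules of the two sides at B3LYP-D3(BJ)/def2-SVP in the gas phase. The next entry is a -40.8 kcal/mol reaction energy in electronic energy between the separate, relaxed molecules of the two sides at B3LYP/6-31G(d)//B3LYP-D3(BJ)/def2-SVP in the gas phase. It is followed by a -38.0 kcal/mol reaction energy in electronic energy between the separate, relaxed molecules of the two sides at B3LYP-D3(BJ)/def2-TZVP//B3LYP-D3(BJ)/def2-SVP in the gas phase. The fourth entry is a -47.4 kcal/mol reaction energy in electronic energy between the separate, relaxed molecules of the two sides at M06-2X/6-311+G(d,p)//B3LYP-D3(BJ)/def2-SVP in the gas phase. The fifth is a -48.4 kcal/mol reaction energy in electronic energy between the separate, relaxed molecules of the two sides at ωB97M-V/def2-TZVP//B3LYP-D3(BJ)/def2-SVP in the gas phase.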